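At the reactant end of the path, before any bond has started to change, two molecules are present: the carbene `Cl[C]Cl` and the alkyne `C#C[Si](C)(C)C`. The whole step, with its reacting atoms labelled, is drawn as `[Cl:2][C:8][Cl:1].C[Si](C)(C)[C:7]#[CH:9]>>C[Si](C)(C)[C:7]1=[CH:9][C@:8]1([Cl:2])[Cl:1]`, and its product is the cyclopropene `C[Si](C)(C)C1=CC1(Cl)Cl`. As drawn, from left to right, this step is an addition of a singlet carbene to an alkyne (a cyclopropene forms).

What does the carbene bring? Its carbon, C8, is bonded to two atoms and no others: the chlorine atoms Cl1 and Cl2. C8 carries no hydrogen and no carbon substituent. The molecule consists of these three atoms, and it is drawn with no formal charge.

What does the alkyne bring? Its two carbons, C7 and C9, are joined by a triple bond. C9 is the terminal carbon and bears one hydrogen. C7 bears a trimethylsilyl group, bonded through silicon, and the three methyl groups stand on that silicon atom. So the two ends of the triple bond carry different substituents: hydrogen on C9, silicon on C7.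

Which bonds form? C8-C9 forms, a new bond from the carbene carbon to the hydrogen-bearing end of the alkyne. C8-C7 forms too, a new bond from the same carbon to the silicon-bearing end. That makes two new bonds, both at C8.

What becomes of the triple bond? C9-C7 drops to a double bond in the product, and nothing breaks as drawn. Cl2-C8 and C8-Cl1 are drawn as single bonds on both sides of the arrow. Every atom of the two reactants is found in the product, and no substituent moves from one atom to another.

What stands at the product end? The product contains a ring of three carbon atoms. Its members are C7, C8 and C9. C8 is now bonded to four atoms, Cl1, Cl2, C7 and C9, so both chlorine atoms stand on the one saturated ring carbon. C7 and C9 are joined by the double bond of the ring. C7 still bears the trimethylsilyl group, and C9 still bears its hydrogen.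

How far a bond has come means the share that it has made of its change in Wiberg bond order between the path's two ends; energies are electronic, at B3LYP-D3(BJ)/def2-SVP, in the gas phase, counted from the complex of the two partners. The step has a barrier of 3.6 kcal/mol and a reaction energy of -64.2 kcal/mol. The saddle point in numbers: C8-C9 2.51 Å (bond order 0.35) and C8-C7 2.02 Å (bond order 0.39).

34%: so far, on the mean, the two forming bonds have come at the saddle point; over 45 steps of the class, computed alike, the median is 26%, and the middle eight tenths run from 18% to 31%: this step lies over the upper end of that span. Of these steps the half with a reaction energy of -66.8 kcal/mol or under has its saddle points at a median of 26%, the other half at 24%: in this class the two halves do not part clearly; this step is of the less downhill half. The 87 classes computed alike, cut in three by their median reaction energies: in the most downhill third (-107.9 kcal/mol to -31.5 kcal/mol) the classes' saddle points lie at a median of 27%, in the middle third at 39%, in the third at the uphill end (-9.5 kcal/mol to +39.7 kcal/mol) at 51%; this step's class, at -66.8 kcal/mol, is of the first third; for related steps textbooks know this direction, the more downhill the earlier the saddle point, as the Hammond postulate.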